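In `O=[S:9]1(=O)[CH2:4][C:2](c2cccnc2)=[C:5](C(F)(F)F)[CH2:8]1>>O=[S:9]=O.FC(F)(F)[C:5]([C:2](c1cccnc1)=[CH2:4])=[CH2:8]`, the bonds that have to be broken are C4-S9 and C8-S9, the two links that hold the sulfur in its ring. No new connection between separate atoms has to be made; what has to be made is double-bond character in the carbon frame, where C4-C2 and C5-C8 each rise to a double bond and C2-C5 drops to a single bond.

The reactant `O=[S:9]1(=O)[CH2:4][C:2](c2cccnc2)=[C:5](C(F)(F)F)[CH2:8]1` is a five-membered ring of S9, C4, C2, C5 and C8. S9 carries two oxygens, both doubly bonded, and they stay with it: the fragment that departs is sulfur dioxide, `O=[S:9]=O`. C4 and C8 are methylene carbons, each joined to S9 on one side and to a ring alkene carbon on the other. C2 and C5 share the ring's double bond; C2 bears a six-membered ring with one nitrogen atom and C5 bears the trifluoromethyl group. Those two groups differ, so C4 and C8 are distinct as drawn, and C4-S9 and C8-S9 are two different bonds.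

A bond count at each carbon links the changes. At C4, C4-S9 breaks and C4-C2 rises to a double bond; at C8, C8-S9 breaks and C5-C8 rises to a double bond. C2-C5 drops to a single bond, and C2 and C5 keep their substituents. What remains is an open chain of four carbons in the order C4, C2, C5, C8, the diene `[CH2:4]=[C:2]([C:5](=[CH2:8])C(F)(F)F)c1cccnc1`, with methylene ends at C4 and C8. All five changes belong to the same step.

How high is the saddle point between the ring and these two products? Energies are electronic, at B3LYP-D3(BJ)/def2-SVP; the barrier is counted from the minimum at the reactant end of the path; each number in a solvent rests on single points at the gas-phase geometries and is set against the gas phase; 0.5 kcal/mol or less counts as about the same. For the extrusion of sulfur dioxide from the ring, the calculation finds a barrier of 19.9 kcal/mol in the gas phase. With the conductor-like model, acetonitrile raises the barrier by 1.9 kcal/mol; toluene raises it by 1.1 kcal/mol. With SMD, acetonitrile raises the barrier by 2.3 kcal/mol; toluene raises it by 1.4 kcal/mol. Which of the two continuum models is used, the conductor-like one or SMD, moves the barrier by no more than 0.5 kcal/mol for either solvent. Charges are IAO charges. The labelled atoms are the ring sulfur S9, the methylene carbons C4 and C8 and the alkene carbons C2 and C5; at them C4-S9 and C8-S9 break, C4-C2 and C5-C8 rise to double bonds, and C2-C5 drops to a single bond. The labelled atoms bear 0.65 e less charge, whatever its sign, at the transition state than at the reactant end of the path. In every 100 steps computed alike whose labelled atoms bear over 0.10 e less charge, signs aside, at the transition state, acetonitrile in the conductor-like model lowers the barrier in 31, raises it in 34 and leaves it about the same in 35: this step belongs to the 34 with the higher barrier; in SMD acetonitrile raises this step's barrier. B3LYP-D3(BJ)/def2-SVP puts this step's gas-phase barrier too low: on the same geometries ωB97M-V/def2-TZVP gives 34.1 kcal/mol.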